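`CC[C:3](=[O:1])/[C:4](CC#N)=[C:9](/C)[O:7][SiH3:2]>>CC/[C:3]([O:1][SiH3:2])=[C:4](\CC#N)[C:9](C)=[O:7]`

`CC[C:3](=[O:1])/[C:4](c1cccnc1)=[C:9](/C)[O:7][SiH3:2]>>CC/[C:3]([O:1][SiH3:2])=[C:4](\c1cccnc1)[C:9](C)=[O:7]`

The two reactions drawn here belong to one class: read from left to right, each is a 1,5-shift of a silyl group between the two oxygens of a silyl enol ether of a 1,3-dicarbonyl compound.

The single change between the two structures is the group on C4: the cyanomethyl member carries a methylene linked to a cyano group there, and the 3-pyridyl member carries a pyridine ring, bound through the ring carbon one atom away from the ring nitrogen. All other atoms are common to both reactants. In each reactant C3 is a ketone carbon, double-bonded to O1 and bearing an ethyl group. C3 is joined by a single bond to C4, and C4 is double-bonded to C9. C9 bears a methyl group and O7, and O7 bears the silyl group through Si2. In both reactions O1-Si2 forms and O7-Si2 breaks. In the same step C3-C4 rises to a double bond, C9-O7 rises to a double bond, O1-C3 drops to a single bond and C4-C9 drops to a single bond. The varied group stands on C4, an atom with neither a bond to silicon nor a bond to oxygen; C4 is the atom shared by C3-C4 and C4-C9, and it lies between the two carbons that carry the oxygens. Each product is a silyl enol ether: Si2 is bound to O1, C3 bears O1 and the ethyl group and is double-bonded to C4, and C9 is a ketone carbon bearing the methyl group and double-bonded to O7. The varied group remains on C4 in each product.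

All barriers here are electronic energies from one level, B3LYP-D3(BJ)/def2-SVP; which barrier is the lower is said only for gaps over 1.0 kcal/mol; either member's barrier starts from the reactant at its lowest located minimum; the energies in both media rest on the geometries optimised in the gas phase. For the cyanomethyl member the barrier in the gas phase is 2.7 kcal/mol, for the 3-pyridyl member it is 4.8 kcal/mol; the gap is 2.1 kcal/mol, and the lower barrier is the cyanomethyl member's. The cyanomethyl member comes to a barrier of 1.5 kcal/mol in a conductor-like polarizable continuum model of acetonitrile, the 3-pyridyl member to one of 3.5 kcal/mol; between the two lies a gap of 2.0 kcal/mol, the cyanomethyl member being the lower. Set against the gas phase, the conductor-like model of acetonitrile moves the cyanomethyl member's barrier by -1.2 kcal/mol and the 3-pyridyl member's by -1.3 kcal/mol; the gap, the 3-pyridyl member's barrier less the cyanomethyl member's, goes from +2.1 kcal/mol to +2.0 kcal/mol: a move of 0.1 kcal/mol. Taking the counted pairs of the class together, 42 pairs of 51 reactions, a barrier's move has a median size of 1.0 kcal/mol, a gap's move one of 0.2 kcal/mol, and eight of ten gaps move by no more than 0.6 kcal/mol; 16 of the pairs have a gap that is called in the gas phase: in the conductor-like model of acetonitrile the order is kept in 14 of these, turned round in none and too close to call in 2; this pair is one of those counted. Where a further pair of the class comes in, take the gap in the gas phase as the estimate of the gap in the conductor-like model of acetonitrile, usually to within 0.6 kcal/mol; a barrier by itself moves by 1.0 kcal/mol in the median, at least twice as far as a gap (0.2 kcal/mol); the 0.6 kcal/mol comes from the spread of the gaps' moves and holds nothing of the error of the continuum model. This pair's own move of the gap, 0.1 kcal/mol, lies within the 0.6 kcal/mol of eight in ten; the pair's order holds: the cyanomethyl member has the lower barrier in the gas phase and in the conductor-like model of acetonitrile.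

How often such an estimate holds was counted on some computed cases of the class; for further cases it may hold less often.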